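The groups on and next to the reacting atoms can be read straight off the drawing: `COC(=O)[CH-:3][S@@+:4](C)[CH2:1][C:9](c1ncco1)=[CH2:5]>>COC(=O)[C@H:3]([CH2:5][C:9](c1ncco1)=[CH2:1])[S:4]C`. As drawn, from left to right, this step is a [2,3]-sigmatropic rearrangement of an allylic sulfonium or ammonium ylide.

The left side is one overall neutral molecule with two formal charges, a plus on sulfur S4 and a minus on carbon C3. C3 carries one hydrogen and a methyl ester group, and it is bonded to S4. S4 has three carbons on it: C3, a methyl group and the methylene carbon C1, and it is drawn with a defined configuration. C1 is bonded to C9, an alkene carbon. C9 has a double bond to the terminal methylene carbon C5 and also bears an oxazole ring, joined through the ring carbon between nitrogen and oxygen. That oxazole is a five-membered ring with one nitrogen and one oxygen in it.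

The right side is a neutral molecule with no formal charges. C3 is now a carbon with four different partners: one hydrogen, the methyl ester group, S4 and C5, and the drawing gives it a defined configuration. S4 is the sulfur of a thioether, with C3 and the methyl group as its two carbons. C5 is a methylene carbon standing between C3 and C9, and C1 is the terminal methylene carbon on C9.

C5-C3 is the new bond, joining the former ylide carbon to the alkene end. C1-S4 breaks. C5-C9 drops to a single bond, and C9-C1 rises to a double bond.

Electronic energies in the gas phase are used throughout; one set of geometries, optimised at B3LYP-D3(BJ)/def2-SVP, serves both levels; by reaction energy is meant the difference between the reactant and the product, each at its lowest located minimum. From B3LYP-D3(BJ)/def2-SVP to B3LYP-D3(BJ)/def2-TZVP this step's reaction energy goes from -37.8 kcal/mol to -32.9 kcal/mol: the reaction energy shifts by +4.9 kcal/mol. Within the class, over 67 counted steps, the median shift is +5.5 kcal/mol, with eight of ten between +1.5 kcal/mol and +6.6 kcal/mol; this step is among those counted and lies inside that span. Given a further step of the class, its reaction energy at B3LYP-D3(BJ)/def2-SVP plus 5.5 kcal/mol stands for the one at B3LYP-D3(BJ)/def2-TZVP; 4.0 kcal/mol is the margin (how far that span reaches from its median); what the margin covers is the shift's spread among the counted steps, not the error of either level; a margin of more than half the median (4.0 kcal/mol on 5.5 kcal/mol) leaves the sign of the shift settled in eight cases of ten and its size open between +1.5 kcal/mol and +6.6 kcal/mol: what carries over is which way, not how far. This step by the rule: -37.8 kcal/mol plus 5.5 kcal/mol comes to -32.3 kcal/mol, against -32.9 kcal/mol at B3LYP-D3(BJ)/def2-TZVP; the two values lie 0.6 kcal/mol apart, inside the margin; without the median shift the two values lie 4.9 kcal/mol apart.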